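On the alkene side of `[CH:4]#[N+:1][NH-:2].COC[C:8](C(=O)OC)=[CH2:6]>>COC[C@:8]1(C(=O)OC)[NH:2][N:1]=[CH:4][CH2:6]1`, the substituted carbon C8 carries two groups, a methyl ester and a methoxymethyl arm, and C6 at the other end of the double bond is a bare methylene end. The step drawn here, read from left to right, is a 1,3-dipolar cycloaddition of a nitrile imine to an alkene.

The other molecule, `[CH:4]#[N+:1][NH-:2]`, is a chain of three atoms with nothing on it but hydrogen: C4 holds one hydrogen, N1 in the middle holds none and bears the formal plus charge, and N2 holds one hydrogen and bears the formal minus charge. In the alkene `[CH2:6]=[C:8](COC)C(=O)OC`, C6 holds two hydrogens and C8 holds none. The ester carbonyl is attached directly to C8, and the ether oxygen of the arm stands one carbon away from it. The ester and the arm take no part in the bond changes as drawn.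

Two bonds form. C4-C6 joins the carbon end of the three-atom chain to the methylene end of the alkene, and N2-C8 joins the nitrogen end of the chain to the carbon with the two groups. C6-C8 drops to a single bond. C4-N1, a triple bond as drawn in the reactant, is a double bond as drawn in the product `COC[C@@:8]1(C(=O)OC)[CH2:6][CH:4]=[N:1][NH:2]1`, and the formal charges on N1 and N2 are gone. What is new in that product is a neutral five-membered ring of C8, N2, N1, C4 and C6. C8 is now a stereocentre bearing N2, C6, the ester and the arm, N2 keeps its hydrogen, and C6 is a ring methylene.

Electronic energies in the gas phase, barriers from the complex of the two partners; both levels on geometries from B3LYP-D3(BJ)/def2-SVP. The two molecules first bind to a complex that lies 3.8 kcal/mol below them at B3LYP-D3(BJ)/def2-SVP; from the separated molecules the saddle point stands at 0.2 kcal/mol: the barriers here count from the complex, where the climb starts. One caution: in a basis of this size each partner borrows the other's basis functions once the two are close, which lowers the complex and the transition state by a few kcal/mol against the separated molecules (basis-set superposition). From B3LYP-D3(BJ)/def2-SVP to ωB97M-V/def2-TZVP this step's barrier goes from 4.0 kcal/mol to 6.2 kcal/mol: by +2.2 kcal/mol. The class's own record, 285 steps computed alike: a median move of +1.8 kcal/mol, eight of ten from +0.5 kcal/mol to +3.1 kcal/mol: this step lies inside that span. For a next step of this class computed alike: add the class's median to the barrier at B3LYP-D3(BJ)/def2-SVP and allow for 1.3 kcal/mol: in eight of ten or more of these steps the sum lay that near the barrier at ωB97M-V/def2-TZVP. On this step itself 4.0 kcal/mol with the median added gives 5.8 kcal/mol, 0.4 kcal/mol from the 6.2 kcal/mol at ωB97M-V/def2-TZVP: within that allowance; taken as it is, the barrier at B3LYP-D3(BJ)/def2-SVP misses that at ωB97M-V/def2-TZVP by 2.2 kcal/mol; this step is one of the 285 steps counted.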